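Read off the drawn structures of `C[C:7]#[N+:9][N-:2]/[C:5](C)=[N:3]/c1cc(F)cc(F)c1>>C[c:7]1[n:9][n:2][c:5](C)[n:3]1-c1cc(F)cc(F)c1`, C7 carries a methyl group, C5 carries a second methyl group, and N3 carries a phenyl ring with two fluorine atoms. As drawn, from left to right, this step is a ring closure of an N-imidoyl nitrile imine to a 4H-1,2,4-triazole.

What has to change? The chain runs from C7 through N9 and N2 to C5 and on to N3. In the reactant, N9 bears a formal positive charge and N2 a formal negative charge, while the product is drawn with no formal charges. The product has a five-membered ring, and the new bond that closes it is C7-N3. In the reactant, C7-N9 is drawn triple, N2-C5 single and C5-N3 double.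

How far has the new bond come at the saddle point? The optimised structure has a C7-N3 distance of 2.46 Å at the transition state, against a C7-N3 distance of 1.39 Å at the product end of the path. The charges are IAO charges and the bond orders are of Wiberg's kind, in the IAO basis, at B3LYP-D3(BJ)/def2-SVP. In these terms the saddle point has a C7-N3 bond order of 0.17 at the transition state, and C7-N3 has covered 11% of the way to its product bond order.

What do the neighbouring bonds look like at that same point? The calculation finds a C7-N9 bond order of 2.29, a C5-N3 bond order of 1.61 and an N2-C5 bond order of 1.22.

What charge do the two ends of the new bond carry? For C7 there is 0.10 e on C7 at the reactant end of the path and 0.16 e on C7 at the transition state. For N3 there is -0.36 e on N3 at the reactant end of the path and -0.35 e on N3 at the transition state.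

Where on the path does this structure lie? The saddle point is early, and the path has a single stage.

How high is the climb, and where does the step end? Barriers are counted from the minimum at the reactant end of the path; unless something else is named they are given in free energy (harmonic, 1 M), in the gas phase, at ωB97M-V/def2-TZVP//B3LYP-D3(BJ)/def2-SVP. The computed climb comes out as a barrier of 4.9 kcal/mol in free energy (harmonic, 1 M) above the minimum at the reactant end of the path at ωB97M-V/def2-TZVP//B3LYP-D3(BJ)/def2-SVP in the gas phase. The step ends with a reaction energy of -51.0 kcal/mol in free energy (harmonic, 1 M) between the minima at the two ends of the path at ωB97M-V/def2-TZVP//B3LYP-D3(BJ)/def2-SVP in the gas phase.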